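The question is what number belongs to "the barrier" of the step `COc1ccc([C:6]2=[CH:9][C@H:3]([SiH3:2])[CH:8]=[CH:1]2)cc1>>COc1ccc([C:6]2=[CH:1][C@@H:8]([SiH3:2])[CH:3]=[CH:9]2)cc1`, and how that number depends on the kind of energy quoted.

The ring of the reactant has five carbon atoms and two drawn double bonds. The silyl group sits on C3, which also carries one hydrogen. The neighbours of C3 in the ring are C9 and C8, and each of these carries one hydrogen. The para-methoxyphenyl group sits on C6, which is bonded to C9 and to C1. C6 therefore lies two bonds from C3 through C9, and two bonds from C8 through C1. C6-C9 and C8-C1 are the double bonds of the reactant.

Comparing the two drawings, Si2-C3 breaks and Si2-C8 forms, so the silyl group moves to the neighbouring ring carbon. In the same step, C3-C9 and C1-C6 rise to double bonds, while C6-C9 and C8-C1 drop to single bonds.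

As drawn, from left to right, this step is a [1,5]-sigmatropic shift of a silyl group around a cyclopentadiene ring.

How high is the saddle point between these two structures? How far does the figure move from one kind of energy to the next? And where does the step end, relative to its start?

Energies are given in electronic energy at ωB97M-V/def2-TZVP//B3LYP-D3(BJ)/def2-SVP in the gas phase, unless something else is named, and a barrier is counted from the reactant at its lowest located minimum. The climb to the saddle point comes out as a 13.1 kcal/mol barrier in electronic energy above the reactant at its lowest located minimum at ωB97M-V/def2-TZVP//B3LYP-D3(BJ)/def2-SVP in the gas phase.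

Zero-point energy is the next term, and with it the calculation arrives at a 12.8 kcal/mol barrier in electronic energy with zero-point energy above the reactant at its lowest located minimum at ωB97M-V/def2-TZVP//B3LYP-D3(BJ)/def2-SVP in the gas phase. Thermal terms lead on to enthalpy, where the step shows a 12.4 kcal/mol barrier in enthalpy above the reactant at its lowest located minimum at ωB97M-V/def2-TZVP//B3LYP-D3(BJ)/def2-SVP in the gas phase. Passing to free energy, the saddle point stands at a 13.5 kcal/mol barrier in free energy (harmonic, 1 atm) above the reactant at its lowest located minimum at ωB97M-V/def2-TZVP//B3LYP-D3(BJ)/def2-SVP in the gas phase. Going from electronic energy to free energy (harmonic, 1 atm) at B3LYP-D3(BJ)/def2-SVP in the gas phase moves the barrier, counted from the reactant at its lowest located minimum, by 0.4 kcal/mol, which counts as about the same. Treating the low modes after Grimme yields a 13.4 kcal/mol barrier in free energy (low modes after Grimme, 1 atm) above the reactant at its lowest located minimum at ωB97M-V/def2-TZVP//B3LYP-D3(BJ)/def2-SVP in the gas phase.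

The standard state of a free energy for dissolved species is the fixed reference concentration at which each species is taken, whereas a gas is referred to a fixed pressure.

On the molar standard state, the harmonic treatment yields a 13.5 kcal/mol barrier in free energy (harmonic, 1 M) above the reactant at its lowest located minimum at ωB97M-V/def2-TZVP//B3LYP-D3(BJ)/def2-SVP in the gas phase. The treatment after Grimme on that same standard state yields a 13.4 kcal/mol barrier in free energy (low modes after Grimme, 1 M) above the reactant at its lowest located minimum at ωB97M-V/def2-TZVP//B3LYP-D3(BJ)/def2-SVP in the gas phase.

The step shows a reaction energy of 0.2 kcal/mol in electronic energy between the minima at the two ends of the path at B3LYP-D3(BJ)/def2-SVP in the gas phase. It has a reaction energy of 0.1 kcal/mol in electronic energy between the minima at the two ends of the path at ωB97M-V/def2-TZVP//B3LYP-D3(BJ)/def2-SVP in the gas phase.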